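Start with the two molecules as drawn. The diazo compound `C[CH:1]=[N+:9]=[N-:5]` carries a methyl group and one hydrogen on C1; N9 sits in the middle with a formal positive charge and N5 at the end with a formal negative one. The anhydride `C[C:6]1=[CH:7]C(=O)OC1=O` is a ring of five atoms whose double bond C7-C6 lies between two carbonyl groups; C6 bears a methyl group and C7 a hydrogen. In the product `C[C@H:1]1[N:9]=[N:5][C@:6]2(C)C(=O)OC(=O)[C@H:7]12` the bonds C1-C7 and N5-C6 are new, so a second ring is joined to the anhydride, and C6 ends up with four non-hydrogen neighbours. At the saddle point the reacting atoms make a ring of five atoms.

How high should the climb be? The forecaster reasoned that the carbon end of the diazo unit is the donor end and should seek the alkene carbon that bears hydrogen. It thought the two carbonyl groups make the alkene electron-poor, so the addition should be quick for its class. The forecaster expected the methyl group on C6 to hamper the nitrogen end mildly, and it expected a transition state only a short way above the free reactants. For the reaction energy the forecaster argued that two pi bonds are traded for two sigma bonds and that the diazo unit is energy-rich, so a large release should result.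

Now the energies, and first the convention: what follows is electronic energy at ωB97M-V/def2-TZVP on geometries from B3LYP-D3(BJ)/def2-SVP in the gas phase wherever nothing else is named, with each barrier counted from the separated molecules. For this saddle point the calculation finds a barrier of 6.8 kcal/mol in electronic energy above the separated molecules at ωB97M-V/def2-TZVP//B3LYP-D3(BJ)/def2-SVP in the gas phase. On the height of the climb, the blind forecast of 12.0 kcal/mol for the barrier in electronic energy above the separated molecules at ωB97M-V/def2-TZVP//B3LYP-D3(BJ)/def2-SVP in the gas phase was 5.2 kcal/mol too high. Across the whole step the computed result is a reaction energy of -36.9 kcal/mol in electronic energy between the separate, relaxed molecules of the two sides at ωB97M-V/def2-TZVP//B3LYP-D3(BJ)/def2-SVP in the gas phase. The blind forecast of -40.0 kcal/mol for the reaction energy in electronic energy between the separate, relaxed molecules of the two sides at ωB97M-V/def2-TZVP//B3LYP-D3(BJ)/def2-SVP in the gas phase was 3.1 kcal/mol too low.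

The same saddle point can also be counted from another starting point. The two partners form a complex on their way in, and from there one obtains a barrier of 12.9 kcal/mol in electronic energy above the complex of the two partners at ωB97M-V/def2-TZVP//B3LYP-D3(BJ)/def2-SVP in the gas phase. At the level of the geometries themselves, counted from the complex of the two partners the barrier in electronic energy at B3LYP-D3(BJ)/def2-SVP in the gas phase is 8.5 kcal/mol higher than counted from the separated molecules. Keep basis-set superposition in mind: with a double-zeta basis, partners that sit close use each other's basis functions, so the complex and the saddle point both come out a few kcal/mol too low relative to the separated molecules.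

What do other levels make of the same geometries? Side by side, with the saddle point and the minima on both sides kept as optimised at B3LYP-D3(BJ)/def2-SVP, the barrier in electronic energy above the separated molecules in the gas phase comes to 3.3 kcal/mol at B3LYP-D3(BJ)/def2-SVP, 5.8 kcal/mol at B3LYP-D3(BJ)/def2-TZVP, 6.2 kcal/mol at ωB97X-D/def2-SVP, 9.2 kcal/mol at ωB97X-D/def2-TZVP and 6.8 kcal/mol at ωB97M-V/def2-TZVP. Taking the shifts one at a time, in electronic energy in the gas phase, the change from B3LYP-D3(BJ)/def2-SVP to B3LYP-D3(BJ)/def2-TZVP//B3LYP-D3(BJ)/def2-SVP raises the barrier, counted from the separated molecules, by 2.5 kcal/mol. With the other functional, in electronic energy in the gas phase, the change from B3LYP-D3(BJ)/def2-SVP to ωB97X-D/def2-SVP//B3LYP-D3(BJ)/def2-SVP raises the barrier, counted from the separated molecules, by 2.9 kcal/mol. When functional and basis set are both exchanged, in electronic energy in the gas phase, the change from B3LYP-D3(BJ)/def2-SVP to ωB97X-D/def2-TZVP//B3LYP-D3(BJ)/def2-SVP raises the barrier, counted from the separated molecules, by 5.8 kcal/mol.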